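`COC(=O)[C:3]1=[CH:1][CH:5]=[CH:8][C:4](C)(C)[S:6]1`

Start with the bonds: what happens to S6-C4, S6-C3, C4-C8, C5-C1, C8-C5 and C1-C3 in this reaction? `COC(=O)[C:3]1=[CH:1][CH:5]=[CH:8][C:4](C)(C)[S:6]1>>COC(=O)[C:3](/[CH:1]=[CH:5]\[CH:8]=[C:4](C)C)=[S:6]`. As drawn, from left to right, this step is a six-electron ring opening of a 2H-thiopyran, in which the bond from sulfur to the saturated ring carbon breaks, to an open-chain thiocarbonyl compound with a cis middle double bond. Look at the reactant and tell me what you see. You have a six-membered ring made of S6, C3, C1, C5, C8 and C4. What sits on it? C3 carries the ester group, and it is joined to S6 and, by a double bond, to C1. C4 is the saturated carbon: it bears two methyl groups and is joined to S6 and C8. C5 and C8 share the other ring double bond, and C1, C5 and C8 each carry one hydrogen. Which bond breaks? S6-C4 breaks, and no new bond joins two atoms that were apart. What is new in the open chain? S6-C3 rises to a double bond, and S6 now has C3 as its one neighbour. C4-C8 rises to a double bond, and you find C4 with its two methyl groups at the end of the chain. C5-C1 rises to a double bond in the middle of the chain. C8-C5 drops to a single bond, and C1-C3 drops to a single bond. The class here is one where one molecule passes through the saddle point; the barriers stand above the reactant at its lowest located minimum, and B3LYP-D3(BJ)/def2-SVP supplied energies, geometries and harmonic frequencies, for an ideal gas at 298.15 K and 1 atm. Three terms lead from the electronic barrier to the free energy of activation: zero-point energy, thermal enthalpy, and minus the temperature times the entropy, each as a change. A correction of -2.0 kcal/mol leads from this step's barrier of 26.4 kcal/mol in electronic energy to 24.4 kcal/mol in free energy. By itself the entropy term is -0.7 kcal/mol: on one molecule's way to the saddle point, translation and nearly all rotation stay as they were. A median correction of -1.6 kcal/mol comes from 290 counted steps of the class; the range -2.0 kcal/mol to -1.2 kcal/mol covers four of five; the step told here lies at the lower end of that range. With only the electronic barrier of a further step in hand: take off 1.6 kcal/mol, keep 0.4 kcal/mol as margin; at least four of five counted steps lay inside. Checked on this step itself: 24.8 kcal/mol from the rule, 24.4 kcal/mol from the calculation, a distance of 0.4 kcal/mol, inside the margin. On the same geometries the more reliable ωB97M-V/def2-TZVP gives this step an electronic barrier of 34.2 kcal/mol.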